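`C=C/[CH:5]=[N+:9](/C)[CH2-:8].CCO[C:3]#[CH:7]>>C=C[C@@H:5]1[N:9](C)[CH2:8][CH:7]=[C:3]1OCC`

`C/[N+:9]([CH2-:8])=[CH:5]/C.CCO[C:3]#[CH:7]>>CCO[C:3]1=[CH:7][CH2:8][N:9](C)[C@@H:5]1C`

The pair shown is made of two reactions of a single class: from left to right as drawn, a 1,3-dipolar cycloaddition of an azomethine ylide to an alkyne each time.

One group is changed between the two drawings: C5 carries a vinyl group in the vinyl member and a methyl group in the methyl member. On the left-hand side of each reaction stand two molecules. One is the azomethine ylide, a chain of C5, N9 and C8: C5 is double-bonded to N9, N9 carries a positive charge and a methyl group, and C8 is a methylene end with a negative charge. The other is the alkyne, ethoxyacetylene, with the triple bond C3-C7, the ethoxy group on C3 and a hydrogen on C7. On the right-hand side of each stands one neutral molecule with a ring of five atoms: N9, C5, C3, C7 and C8. It has two bonds that the left-hand side lacks, C5-C3 and C8-C7. C5-N9 drops to a single bond, C3-C7 drops to a double bond, and the charges on N9 and C8 are gone. The changed group sits directly on C5 on both sides: on the left on the carbon of the double bond to N9, on the right on the ring carbon that holds the new bond to C3.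

One definition serves both members: right-hand side less left-hand side, taken between the separate, relaxed molecules of the two sides; lower means further towards the negative; at 1.0 kcal/mol or less apart, two reaction energies are too close to call; what is compared throughout is the electronic reaction energy in the gas phase; the same structures, those optimised at B3LYP-D3(BJ)/def2-SVP, are used at both levels.

The reaction energies at B3LYP/def2-SVP are -80.1 kcal/mol (the vinyl member) and -88.1 kcal/mol (the methyl member): the methyl member is lower in reaction energy by 8.0 kcal/mol.

For the reaction energy at B3LYP-D3(BJ)/def2-SVP the calculation returns -86.8 kcal/mol for the vinyl member and -93.9 kcal/mol for the methyl member; the methyl member's reaction energy is the lower of the two, by 7.1 kcal/mol.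

The methyl member's reaction energy less the vinyl member's equals the energy of an exchange on paper, in which the methyl member's reaction runs forwards and the vinyl member's backwards.

On going from B3LYP/def2-SVP to B3LYP-D3(BJ)/def2-SVP the reaction energy of the vinyl member shifts by -6.7 kcal/mol, the one of the methyl member by -5.8 kcal/mol; the difference between the two changes by 0.9 kcal/mol, from -8.0 kcal/mol to -7.1 kcal/mol.

The count for this class covers 545 pairs built from 374 reactions: by size, reaction energies shift by 7.2 kcal/mol in the median and differences change by 0.6 kcal/mol; eight in ten differences change by no more than 1.1 kcal/mol; ranking is possible at B3LYP/def2-SVP for 483 pairs: at B3LYP-D3(BJ)/def2-SVP the ranking comes out the same in 462, opposite in none, too close to call in 21; that count includes this pair.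

Looking ahead to the next pair of this class, carry the difference at B3LYP/def2-SVP over unchanged; eight times out of ten the difference at B3LYP-D3(BJ)/def2-SVP lies within 1.1 kcal/mol of that; the ranking is kept in 462 of 483 ranked pairs; for a single reaction energy the median shift is 7.2 kcal/mol, two times the difference's 0.6 kcal/mol or more; whether either level is right in itself, these counts do not say.

The rule, applied to this pair, misses by 0.9 kcal/mol, within the 1.1 kcal/mol allowed; the ranking is the same both times: the methyl member lies lower at B3LYP/def2-SVP and at B3LYP-D3(BJ)/def2-SVP.

How often such an estimate holds was counted on some computed cases of the class; for further cases it may hold less often.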